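`O[CH:6]=[O:7].C[N:2](C)[CH:8]1C[CH2:4]1`

Student: How high is the barrier of this step, and what does each level of theory say about it?

Tutor: Begin with the ring in which the bonds change. At the saddle point the reacting atoms form a ring of six: N2, C6, O7, H4, C4 and C8. Now read the two molecules. One is `[O:7]=[CH:6]O`, whose carbonyl group is C6 and O7. The other is `C[N:2](C)[CH:8]1C[CH2:4]1`, a ring of three carbons that carries a dimethylamino group; N2 is bonded to C8, and the neighbouring carbon C4 holds H4. Written with its labels, the step is `O[CH:6]=[O:7].C[N:2](C)[CH:8]1C[CH2:4]1>>C[N:2](C)[CH:6](O)[OH:7].C1[CH:4]=[CH:8]1`.

Go round the ring bond by bond. C6-N2 forms, and O7-H4 forms as well. C4-H4 breaks, and N2-C8 breaks. C6-O7 drops to a single bond. C4-C8 rises to a double bond. What leaves the ring is `C[N:2](C)[CH:6](O)[OH:7]`, with the amino group and two hydroxyl groups on C6, and next to it `C1=CC1`.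

Four bonds are made or broken in the same step. How high is the saddle point above the two free molecules? And how does that number depend on the level that is asked? One convention comes in front of any energy: unless something else is named, an energy here is an electronic energy at B3LYP-D3(BJ)/def2-SVP in the gas phase, and a barrier is counted from the separated molecules. The saddle point and the minima on both sides were optimised at that level, and every other level is a single point on those structures.

For the climb at the geometry's own level the calculation finds a barrier in electronic energy above the separated molecules at B3LYP-D3(BJ)/def2-SVP in the gas phase that comes to 56.5 kcal/mol. For the products, the same treatment yields a reaction energy in electronic energy between the separate, relaxed molecules of the two sides at B3LYP-D3(BJ)/def2-SVP in the gas phase that comes to 50.1 kcal/mol.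

Next take away the dispersion term. The result is a barrier in electronic energy above the separated molecules at B3LYP/def2-SVP//B3LYP-D3(BJ)/def2-SVP in the gas phase that comes to 63.7 kcal/mol. Put as a shift, at B3LYP-D3(BJ)/def2-SVP, in electronic energy, the D3(BJ) dispersion term lowers the barrier, counted from the separated molecules, by 7.2 kcal/mol.

Then comes the remaining level, which differs in its basis set too. Here the computed value is a barrier in electronic energy above the separated molecules at M06-2X/def2-TZVP//B3LYP-D3(BJ)/def2-SVP in the gas phase that comes to 57.7 kcal/mol. Set against the geometry's own level, going from B3LYP-D3(BJ)/def2-SVP to M06-2X/def2-TZVP//B3LYP-D3(BJ)/def2-SVP, in electronic energy in the gas phase, raises the barrier, counted from the separated molecules, by 1.2 kcal/mol.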